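How does a molecule hand over two nitrogen atoms as one unit and join up the two carbons that held them? That is the question you have in front of you with `C=[C:3](C)/[N:1]=[N:2]\[C:9](=O)O`.

Read the structure as drawn. N1 and N2 share a double bond. N1 is bonded to C3, an alkene carbon that also bears a methyl group and a methylene end. N2 is bonded to C9, the carbon of a carboxylic acid group. On the product side you find `C=[C:3](C)[C:9](=O)O` and `[N:2]#[N:1]`.

Which bonds change? C3-N1 breaks, C9-N2 breaks, and C9-C3 forms. In the drawn structures the two nitrogens go from a double bond in the reactant to a triple bond in the product. The reacting atoms are C3, N1, N2 and C9, so at the transition state they form a ring of four atoms.

Now the open questions. How close are C9 and C3 at the saddle point? Are the two carbon-nitrogen bonds stretched alike? How far has each bond come?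

The RGD1 data set reports no path followed from this saddle point at a DFT level; it assigned the saddle point to this reaction with a trained classifier. The saddle point and the energies are the set's: electronic energies at B3LYP-D3/TZVP in the gas phase, each side as the set optimised it, each molecule on its own. Ours, at B3LYP-D3(BJ)/def2-SVP on the set's geometries, are the bond orders (Wiberg, IAO basis) and the IAO charges.

Look at the new bond to begin with: the optimised saddle point has C9-C3 at 2.01 Å at the transition state. And the two bonds to nitrogen? Here C9-N2 at the transition state, 1.65 Å, is shorter than C3-N1, 1.88 Å. The bond orders speak to the same pair: the bond order of C3-N1 at the transition state, 0.50, is smaller than that of C9-N2, 0.61. What about the nitrogens themselves? You find N2-N1 with a bond order of 2.22 at the transition state.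

How far has each bond come? For the two bonds at the acid carbon, at the transition state, C9-N2 and C9-C3 are about equally far along. In shares, C9-C3 has made 39% of its change in bond order at the transition state, and C9-N2 has made 42% of its change in bond order. For the remaining bond, C3-N1 has made 53% of its change in bond order. Where does that place the saddle point between the two sides? In the calculation on average the three forming and breaking bonds stand at 45% of their change in bond order, and this is a central transition state. The measure of evenness among the bonds is a synchronicity of 0.91 at the transition state.

Only now the energies. How high is the climb? The computed result is a barrier above the reactant that comes to 68.3 kcal/mol. How do the two sides compare? The step has a -62.4 kcal/mol reaction energy. And the way back, from the acid and dinitrogen? That direction faces a reverse barrier of 130.7 kcal/mol above the separate products.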